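Which bonds have to go when `Clc1cccc([C:6]2=[CH:7][C@@H:3]3O[C@H:4]2[CH:9]=[CH:8]3)c1>>Clc1cccc([C:6]#[CH:7])c1.o1[cH:3][cH:8][cH:9][cH:4]1` runs, and what do C3-C7 and C4-C6 leave behind?

The step drawn here, read from left to right, is a retro-Diels-Alder loss of an alkyne from a 7-oxanorbornadiene to a furan.

Two bonds have to break, C3-C7 and C4-C6, and the drawing shows no new bond between atoms that were apart in the reactant. The reactant is one bicyclic molecule. Its six-membered carbon ring runs C3, C7, C6, C4, C9, C8, with C6-C7 and C8-C9 as its two double bonds, and an oxygen atom bridges C3 and C4. Each of these two bridgehead carbons bears one hydrogen. C6 carries a chlorophenyl group, with the chlorine meta to the point of attachment, while C7, C8 and C9 each carry one hydrogen. Cutting C3-C7 and C4-C6 gives two molecules. One is the alkyne: C6-C7 is now a triple bond, with the chlorophenyl group on C6 and a terminal hydrogen on C7. The other is a five-membered ring of the oxygen atom with C3, C8, C9 and C4. In that ring C3-C8 rises to a double bond, C9-C4 rises to a double bond, and C8-C9 drops to a single bond. C3 and C4 now each bear the ring oxygen, one hydrogen and one ring carbon through a double bond.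

Measured from the reactant at its lowest located minimum, the two barriers share one level, B3LYP-D3(BJ)/def2-SVP, which also gave geometries and harmonic frequencies; the gas counts as ideal, 1 atm, 298.15 K; in this class one molecule passes through the saddle point.

Zero-point energy, thermal enthalpy and entropy all change on the way up; the first two changes, and minus the temperature times the third, make the electronic barrier a free energy of activation.

In free energy the barrier of this step reads 31.1 kcal/mol, in electronic energy 35.2 kcal/mol: they differ by the correction, -4.1 kcal/mol.

One molecule keeps its translation and nearly all its rotation: the entropy term alone comes to -1.9 kcal/mol.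

Counted over 222 of the class's steps, the correction has a median of -3.8 kcal/mol; the middle four fifths reach from -4.3 kcal/mol to -3.0 kcal/mol; the step told here lies inside that range.

With 3.8 kcal/mol taken off, the electronic barrier met the barrier in free energy within 0.8 kcal/mol in at least four of five counted steps; the same serves for a further step of the class.

Here: 35.2 kcal/mol less 3.8 kcal/mol leaves 31.4 kcal/mol, against 31.1 kcal/mol computed: 0.3 kcal/mol apart, inside the margin.

How often such an estimate holds was counted on some computed cases of the class; for further cases it may hold less often.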